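I begin with what the forecaster had in front of it. It could see the two structures, the bonds that change and what was asked. It could see no number of the calculation. The reaction as drawn is `N[NH:5][CH2:3][C:9](=O)O.[CH2:1]=[CH2:7]>>N[N:5]([C:9](=O)O)[CH2:3][CH2:7][CH3:1]`. Partner A is `N[NH:5][CH2:3][C:9](=O)O`, which bears H5, C3, N5 and C9, and partner B is `[CH2:1]=[CH2:7]`, which bears C1 and C7.

I read the drawing. N5 carries an amino group, H5 and C3. C3 is joined to C9, the carbon of the carboxyl group. Partner B is a bare double bond between C1 and C7. In the product N5 is bound to C9, C3 is bound to C7, and the former H5 sits on C1. So three bonds form: C1-H5, N5-C9 and C3-C7. Two bonds break: N5-H5 and C3-C9. C7-C1 drops to a single bond. The reacting atoms form a ring of six atoms at the transition state.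

Now the forecaster's reasoning. The forecaster reasoned that nothing in the structures would make this step easy. It reasoned that C3-C9 was a plain single bond with nothing to weaken it. It thought that H5 on N5 would be a poor donor to an unactivated alkene. It argued that partner B had no substituent to polarize its double bond. It judged that the amino group could help N5 toward C9, and that these effects would count for little against the stretching of a strong carbon-carbon bond. The forecaster concluded that these costs would add up to its barrier figure. The forecaster reasoned that the hydrogen transfer should lead and that the heavier carbon-carbon reorganization should follow. It expected N5-C9 to be on its way and still long at the transition state. It expected N5-H5 to be stretched and still uncleaved there. It reasoned that forming and breaking should stand at a like stage, and that the transition state should sit centrally between complex and product.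

I turn to the calculation and take the energies. Barriers are counted from the complex of the two partners; unless something else is named they are given in electronic energy, in the gas phase, at ωB97M-V/def2-TZVP//B3LYP-D3(BJ)/def2-SVP. I split the climb into its parts. The 111.2 kcal/mol of electronic energy to distort partner A, the 25.0 kcal/mol of electronic energy to distort partner B and the electronic interaction energy of -62.2 kcal/mol between them add up to the barrier of 74.0 kcal/mol in electronic energy above the separated molecules at B3LYP-D3(BJ)/def2-SVP in the gas phase. Back at the complex, the calculation gives an 89.7 kcal/mol barrier in electronic energy above the complex of the two partners at ωB97M-V/def2-TZVP//B3LYP-D3(BJ)/def2-SVP in the gas phase. The blind forecast of 72.0 kcal/mol for the barrier in electronic energy above the complex of the two partners at ωB97M-V/def2-TZVP//B3LYP-D3(BJ)/def2-SVP in the gas phase was 17.7 kcal/mol too low. The step as a whole ends with a reaction energy of -35.6 kcal/mol in electronic energy between the minima at the two ends of the path at ωB97M-V/def2-TZVP//B3LYP-D3(BJ)/def2-SVP in the gas phase.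

Now the saddle point. I take the nitrogen-carbon contact. The product end of the path has an N5-C9 distance of 1.40 Å at the product end of the path. The optimised saddle point has an N5-C9 distance of 2.01 Å at the transition state. The forecast of 2.05 Å for N5-C9 was 0.04 Å too long, which counts as a hit.

Then N5-H5, the bond that breaks. The reactant end has an N5-H5 distance of 1.02 Å at the reactant end of the path. The saddle point has an N5-H5 distance of 1.73 Å at the transition state. The forecast of 1.35 Å for N5-H5 was 0.38 Å too short.

The other three contacts complete the geometry: a C1-H5 distance of 1.16 Å, a C3-C7 distance of 2.23 Å and a C3-C9 distance of 1.77 Å.

Now the frontier orbitals. The gap from the HOMO of partner B to the LUMO of partner A at B3LYP-D3(BJ)/def2-SVP, 7.8 eV, is larger than the gap from the HOMO of partner A to the LUMO of partner B at B3LYP-D3(BJ)/def2-SVP, 6.8 eV.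

Then the electrons and the bonds. Bond orders are Wiberg bond orders in the IAO basis and charges are IAO charges, at B3LYP-D3(BJ)/def2-SVP. Partner A has given up 0.16 e of charge at the transition state, and partner B has taken up 0.16 e of charge at the transition state. H5 carries 0.23 e on H5 at the reactant end of the path and then 0.14 e on H5 at the transition state. C1 carries -0.28 e on C1 at the reactant end of the path and then -0.39 e on C1 at the transition state.

I ask how far each bond has come. The two bonds at N5 show a bond order of 0.17 for N5-H5 and a bond order of 0.27 for N5-C9. N5-H5 has covered 81% of the way to its product bond order, and N5-C9 has covered 24% of the way to its product bond order. C1-H5 has covered 79% of the way to its product bond order. Along the path N5-H5 and C1-H5 change together. Along the path N5-C9 lags behind N5-H5. For the whole step, the path has a single stage. On average the several forming and breaking bonds stand at 53% of their change in bond order at the transition state. That leaves the placing of the saddle point on the path: the blind forecast that the transition state would be central holds: the saddle point is central.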